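Student: Which bonds change in this step, and how far does its barrier depend on the kind of calculation?

Tutor: Start from the groups around the reacting atoms in `C#C[CH:2](/[N:7]=[CH:6]\C)[CH3:1]>>C#C[C-:2]=[N+:7]=[CH:6]C.[CH4:1]`: C2 carries H2, the methyl carbon C1, an ethynyl group and N7, and N7 is joined by a double bond to C6, which carries a hydrogen and a methyl group.

This step is classed by the bonds that change in it: a carbon-hydrogen bond forms, a carbon-carbon bond breaks, a carbon-hydrogen bond breaks and a carbon-nitrogen single bond becomes a double bond; the other members are steps that start from one molecule, taken from two public data sets and computed anew, that share this pattern. Of a structure only the changing bonds, and which of them have an atom in common, decide on membership; 10 non-hydrogen atoms is the largest member's size.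

The reactant is a single neutral open-chain imine, with C2 as the carbon on its nitrogen N7. Two unsaturated groups stand directly on C2: the ethynyl group through its own carbon, the imine through N7. The step splits this molecule in two. The C1-C2 bond breaks, the C2-H2 bond breaks, and a new bond C1-H2 forms. One of the two products is methane, built from C1 and H2. At the saddle point, C1, C2 and H2 form a ring of three atoms, and N7 and C6 lie outside it. In the other product, the C2-N7 bond rises to a double bond. C2 now bears a formal negative charge, and N7, with double bonds to both C2 and C6, bears a formal positive charge.

Barriers from the minimum at the reactant end of the path, in electronic energy, in the gas phase, on geometries optimised at B3LYP-D3(BJ)/def2-SVP. At B3LYP-D3(BJ)/def2-SVP this step's barrier is 68.4 kcal/mol, at ωB97M-V/def2-TZVP 80.6 kcal/mol: a move by +12.2 kcal/mol. Among the 94 steps of its class computed alike the median move is +5.3 kcal/mol; between +0.8 kcal/mol and +9.3 kcal/mol lie eight of ten: this step lies over the upper end of that span. Take the barrier at B3LYP-D3(BJ)/def2-SVP of a next step computed alike and add the median of its class; the barrier at ωB97M-V/def2-TZVP should lie within 4.5 kcal/mol of that: of the steps counted, eight of ten or more bear that out. Left as it stands, this step's 68.4 kcal/mol at B3LYP-D3(BJ)/def2-SVP lies 12.2 kcal/mol from its barrier at ωB97M-V/def2-TZVP; with the median added the sum reads 73.7 kcal/mol and misses by 6.9 kcal/mol: outside the allowance. The 94 steps counted include this step.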